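Problem. The open-chain reactant `[H]/N=C(\CC=O)C(=O)O` closes to the ring product `[H]/N=C1\CC(=O)OC1O` in one step: `[H]/N=C(\C[CH:7]=O)[C:9](O)=[O:4]>>[H]/N=C1\C[C:7](=O)[O:4][CH:9]1O`. How high is the barrier, and what is the reaction energy? On the convention wanted: what follows is electronic energy at B3LYP-D3/TZVP in the gas phase wherever nothing else is named, with each barrier counted from the reactant as the data set optimised it on its own. Bond orders and charges are ours, at B3LYP-D3(BJ)/def2-SVP on the geometries of the RGD1 data set; the energies are that set's own, at B3LYP-D3/TZVP; the set assigned the saddle point to this reaction with a trained classifier, and it reports no path followed from it at a DFT level.

Solution. Begin with the drawn structures. The reactant carries an aldehyde group at C7 and a carboxylic acid group at C9, with a methylene carbon and the imine carbon between them. In the product, O4 sits in a ring of five atoms, bonded to both C7 and C9. The aldehyde hydrogen (the former H7) stands on C9 in the product. So two bonds form and one breaks. C7-O4 forms. C9-H7 forms. C7-H7 breaks. C9-O4, drawn double in the reactant, drops to a single bond. The four reacting atoms C7, H7, C9 and O4 make up a ring of four atoms at the transition state.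

What would one expect from this? The forecaster reasoned that H7 would have to shift as a hydride between two carbons while the ring closes in the same event. It thought that the acid's carbonyl oxygen would be a weak nucleophile in the gas phase, and that no outside acid or base would help. The forecaster judged that the neighbouring imine group could offer only slight help. It therefore expected a barrier of the kind it associated with uncatalysed hydride shifts. For the geometry, the forecaster pictured H7 roughly between the two carbons, so that C7-H7 should be stretched but not broken. It expected the bond from O4 to C7 to be made later and to be fairly long at the saddle point.

Now the barrier. The calculation gives a 67.6 kcal/mol barrier in electronic energy at B3LYP-D3/TZVP in the gas phase (above the reactant as the data set optimised it on its own). On that height: the blind forecast of 41.0 kcal/mol for the barrier in electronic energy at B3LYP-D3/TZVP in the gas phase (above the reactant as the data set optimised it on its own) came out 26.6 kcal/mol too low.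

Next, the geometry of the four-atom ring. The calculation gives lengths of 1.37 Å for C9-H7 and 1.92 Å for C7-O4 and 1.55 Å for C7-H7 at the transition state. On the ring-closing bond: the forecast of 1.80 Å for C7-O4 came out 0.12 Å too short, which counts as a hit. On the breaking bond to hydrogen: the forecast of 1.35 Å for C7-H7 came out 0.20 Å too short.

How far has each bond changed at the saddle point? A word on the measures used: charges are IAO charges and bond orders are Wiberg bond orders in the IAO basis, at B3LYP-D3(BJ)/def2-SVP on the data set's geometries. For the breaking bond, C7-H7 has made 66% of its change in bond order at the transition state. For the two forming bonds, C9-H7 has made 51% of its change in bond order, and C7-O4 has made 36% of its change in bond order. On the two bonds at C7: at the transition state, C7-O4 is less advanced than C7-H7. The calculation also gives a bond order of 1.20 for C9-O4 at the transition state. Over the whole set, on average the three forming and breaking bonds stand at 51% of their change in bond order, and the transition state is central.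

What does the shifting hydrogen carry? The calculation gives H7 with a charge of 0.00 e at the transition state, between C7 with a charge of 0.44 e and C9 with a charge of 0.42 e.

Finally, the balance between the two sides. A carbon-hydrogen bond and a carbon-oxygen double bond are traded for another carbon-hydrogen bond and a pair of carbon-oxygen single bonds, and a ring is made. The calculation gives a reaction energy of -2.0 kcal/mol in electronic energy at B3LYP-D3/TZVP in the gas phase (between the molecules of the two sides, each as the data set optimised it on its own). For the back reaction it gives a 69.6 kcal/mol reverse barrier in electronic energy at B3LYP-D3/TZVP in the gas phase (above the product as the data set optimised it on its own).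

Answer: a barrier of 67.6 kcal/mol in electronic energy at B3LYP-D3/TZVP in the gas phase (above the reactant as the data set optimised it on its own); a reaction energy of -2.0 kcal/mol in electronic energy at B3LYP-D3/TZVP in the gas phase (between the molecules of the two sides, each as the data set optimised it on its own).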